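`C[C:9](C)=[S+:8][O-:4].COC[C:1](C(=O)OC)=[CH2:7]`

Two bonds have to be made here, C9-C7 and O4-C1, in the step `C[C:9](C)=[S+:8][O-:4].COC[C:1](C(=O)OC)=[CH2:7]>>COC[C@@:1]1(C(=O)OC)[O:4][S:8][C:9](C)(C)[CH2:7]1`. Nothing breaks outright as drawn: C9-S8 drops to a single bond and C7-C1 drops to a single bond. S8 stays joined to both O4 and C9. C9 carries two methyl groups, C7 is a methylene end, and C1 bears the ester group and the methoxymethyl group. The new bonds tie the two alkene carbons to the carbon and the oxygen of the sulfine, so the product holds a ring of five atoms: C1, O4, S8, C9 and C7. As drawn, from left to right, this step is a 1,3-dipolar cycloaddition of a sulfine (a thiocarbonyl oxide) to an alkene. The saddle point that connects the two sides is endo, with the ester carbonyl group s-cis to the reacting C7-C1 double bond.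

How high is that saddle point? The question has several correct answers, and they differ in where the count begins, in the level of theory and in the medium. Which number belongs to which choice? A convention comes before any figure. Energies are given in electronic energy at ωB97M-V/def2-TZVP//B3LYP-D3(BJ)/def2-SVP in the gas phase, unless something else is named, and a barrier is counted from the separated molecules. By that convention the calculation arrives at a barrier of 16.8 kcal/mol in electronic energy above the separated molecules at ωB97M-V/def2-TZVP//B3LYP-D3(BJ)/def2-SVP in the gas phase.

Where does that count begin? At the two molecules, each taken alone. The two partners also form a complex, a minimum at the reactant end of the path, and that minimum is a starting point of its own. The same saddle point then carries a barrier of 23.9 kcal/mol in electronic energy above the complex of the two partners at ωB97M-V/def2-TZVP//B3LYP-D3(BJ)/def2-SVP in the gas phase.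

How far apart do the two zeros lie? Counted from the complex of the two partners the barrier in electronic energy at B3LYP-D3(BJ)/def2-SVP in the gas phase is 11.5 kcal/mol higher than counted from the separated molecules. One caution: in a basis of this size each partner borrows the other's basis functions once the two are close, which lowers the complex and the transition state by a few kcal/mol against the separated molecules (basis-set superposition).

What happens to the barrier when the geometries stay and only the method for the energy changes? On the geometries optimised at B3LYP-D3(BJ)/def2-SVP, the saddle point's and those of the minima on both sides, the barrier in electronic energy above the separated molecules in the gas phase comes to 5.1 kcal/mol at B3LYP-D3(BJ)/def2-SVP, 17.2 kcal/mol at B3LYP/6-31G(d), 7.9 kcal/mol at M06-2X/6-31G(d), 14.0 kcal/mol at PBE0-D3(BJ)/def2-TZVP and 16.8 kcal/mol at ωB97M-V/def2-TZVP. Each move away from the level of the geometries can be taken in turn. In electronic energy in the gas phase, the change from B3LYP-D3(BJ)/def2-SVP to B3LYP/6-31G(d)//B3LYP-D3(BJ)/def2-SVP raises the barrier, counted from the separated molecules, by 12.1 kcal/mol. Next, in electronic energy in the gas phase, the change from B3LYP-D3(BJ)/def2-SVP to M06-2X/6-31G(d)//B3LYP-D3(BJ)/def2-SVP raises the barrier, counted from the separated molecules, by 2.8 kcal/mol. Then, in electronic energy in the gas phase, the change from B3LYP-D3(BJ)/def2-SVP to PBE0-D3(BJ)/def2-TZVP//B3LYP-D3(BJ)/def2-SVP raises the barrier, counted from the separated molecules, by 8.9 kcal/mol.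

And with a continuum medium around the molecules? Going from the gas phase to a conductor-like polarizable continuum model of acetonitrile at B3LYP-D3(BJ)/def2-SVP, in electronic energy, raises the barrier, counted from the separated molecules, by 2.2 kcal/mol, and going from the gas phase to the SMD (solvation model based on density) continuum model of acetonitrile at B3LYP-D3(BJ)/def2-SVP, in electronic energy, raises the barrier, counted from the separated molecules, by 1.9 kcal/mol. For the other medium, going from the gas phase to a conductor-like polarizable continuum model of toluene at B3LYP-D3(BJ)/def2-SVP, in electronic energy, raises the barrier, counted from the separated molecules, by 1.2 kcal/mol, and going from the gas phase to the SMD (solvation model based on density) continuum model of toluene at B3LYP-D3(BJ)/def2-SVP, in electronic energy, raises the barrier, counted from the separated molecules, by 1.6 kcal/mol.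

Where does the step lead, once the ring is closed? The step shows a reaction energy of -25.6 kcal/mol in electronic energy between the minima at the two ends of the path at B3LYP-D3(BJ)/def2-SVP in the gas phase. The path ends with a reaction energy of -23.4 kcal/mol in electronic energy between the minima at the two ends of the path at ωB97M-V/def2-TZVP//B3LYP-D3(BJ)/def2-SVP in the gas phase.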